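`COC(=O)[N:6]=[N+:2]=[N-:4].CC(C)O[CH:5]=[CH2:8]`

Ring to keep in view: N6, N2, N4, C5, C8, five atoms, three from one molecule and two from the other.

`COC(=O)[N:6]=[N+:2]=[N-:4].CC(C)O[CH:5]=[CH2:8]>>COC(=O)[N:6]1[N:2]=[N:4][C@@H:5](OC(C)C)[CH2:8]1`

The three nitrogens are the azide chain of methyl azidoformate. N6 carries the methoxycarbonyl group through its carbonyl carbon, N2 is the middle nitrogen with the formal plus charge, and N4 is the end nitrogen with the formal minus charge. The two carbons are the vinyl group of isopropyl vinyl ether. C5 holds one hydrogen and the isopropoxy oxygen, and C8 is the unsubstituted methylene end.

N6-C8 forms between the nitrogen with the methoxycarbonyl group and the methylene end, and N4-C5 forms between the end nitrogen and the oxygen-bearing carbon. In the same step, N6-N2 drops to a single bond and C8-C5 drops to a single bond.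

The product is a five-membered ring with both formal charges gone. C5 now bears N4, C8, the isopropoxy oxygen and one hydrogen, and is drawn as one stereoisomer.

For this reaction's class there is a card (the numbers of one class's reactions, counted together), made from 33 reactions that we computed ourselves; as drawn, each is a 1,3-dipolar cycloaddition of an azide to an alkene; all of them pair an azide with a monosubstituted alkene; the card takes, of each reaction, the path that bonds the substituted carbon of the alkene to the terminal nitrogen of the azide. The level is ωB97M-V/def2-TZVP//B3LYP-D3(BJ)/def2-SVP in the gas phase, the energies are electronic, and a barrier counts from the separated molecules. With 18.4 kcal/mol as their median, eight of ten of the card's barriers fall between 16.0 kcal/mol and 23.8 kcal/mol. With each member left out in turn, the median of the others misses its barrier by 2.7 kcal/mol on the mean and comes within two kcal/mol for 45% of them. Without this reaction in the count the card's median, its estimate, is 18.4 kcal/mol. Computed, this reaction's barrier comes to 23.8 kcal/mol. That lies at the upper edge of the span of the card's middle eight tenths, within 0.1 kcal/mol of that end. Estimate and calculation lie 5.4 kcal/mol apart, the estimate too low; on the mean the card errs by 2.7 kcal/mol, so this miss is the larger. At the saddle point, in eight of ten of the card's reactions N6-C8 measures between 2.03 Å and 2.17 Å; the card's estimate is 2.11 Å, the calculated length 2.11 Å; in eight of ten of the card's reactions N4-C5 measures between 2.13 Å and 2.25 Å; the card's estimate is 2.20 Å, the calculated length 2.19 Å. Which of the two forming bonds is the longer, the estimate has right: N4-C5.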